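Student: If one saddle point can be quoted with several barriers, which number is the barrier of this step?

Tutor: Let us start from the drawing, `N#Cc1ccc([N:9]2[CH2:6][CH2:4][C:7]2=O)cc1>>N#Cc1ccc([N:9]=[C:7]=O)cc1.[CH2:6]=[CH2:4]`. The reactant holds a four-membered ring with one nitrogen in it. On that nitrogen, N9, sits a benzene ring with a cyano group para to it, and next to N9 stands C7, which carries the carbonyl oxygen. C4 and C6 are the two methylene groups, with C4 bonded to C7 and C6 bonded to N9. Across the arrow, C4-C7 and C6-N9 break, C4-C6 rises to a double bond, and N9-C7 rises to a double bond. The cyano group and the benzene ring stand outside these changes.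

As drawn, from left to right, this step is a [2+2] cycloreversion of a beta-lactam to an alkene and an isocyanate.

Your question splits into three parts. How high does the saddle point stand above the reactant? How far does that height move when we change the kind of energy? And how far does it move when the same geometries are taken to another level?

We need a convention before any number. Energies are given in electronic energy at ωB97M-V/def2-TZVP//B3LYP-D3(BJ)/def2-SVP in the gas phase, unless something else is named, and a barrier is counted from the reactant at its lowest located minimum. On that footing, the step has a barrier in electronic energy above the reactant at its lowest located minimum at ωB97M-V/def2-TZVP//B3LYP-D3(BJ)/def2-SVP in the gas phase that comes to 60.2 kcal/mol. That is the bare electronic energy, the bottom rung of a ladder of kinds.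

With the zero-point term, the calculation arrives at a barrier in electronic energy with zero-point energy above the reactant at its lowest located minimum at ωB97M-V/def2-TZVP//B3LYP-D3(BJ)/def2-SVP in the gas phase that comes to 56.7 kcal/mol. Enthalpy is the next rung, and for it the step shows a barrier in enthalpy above the reactant at its lowest located minimum at ωB97M-V/def2-TZVP//B3LYP-D3(BJ)/def2-SVP in the gas phase that comes to 57.3 kcal/mol. The rung above carries a barrier in free energy (harmonic, 1 atm) above the reactant at its lowest located minimum at ωB97M-V/def2-TZVP//B3LYP-D3(BJ)/def2-SVP in the gas phase that comes to 55.6 kcal/mol. Keep that kind and turn to the low modes: the calculation then yields a barrier in free energy (low modes after Grimme, 1 atm) above the reactant at its lowest located minimum at ωB97M-V/def2-TZVP//B3LYP-D3(BJ)/def2-SVP in the gas phase that comes to 56.1 kcal/mol.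

A standard state is the reference pressure or concentration at which every species in a free energy is taken to be present, and for dissolved species it is a fixed concentration. With that reference changed, the harmonic treatment gives a barrier in free energy (harmonic, 1 M) above the reactant at its lowest located minimum at ωB97M-V/def2-TZVP//B3LYP-D3(BJ)/def2-SVP in the gas phase that comes to 55.6 kcal/mol. The treatment of low modes then gives a barrier in free energy (low modes after Grimme, 1 M) above the reactant at its lowest located minimum at ωB97M-V/def2-TZVP//B3LYP-D3(BJ)/def2-SVP in the gas phase that comes to 56.1 kcal/mol.

When you quote one of these numbers, name its kind alongside it. Now go back to the bare electronic energy and hold the structures still. Keeping the structures of the saddle point and of the minima on both sides as B3LYP-D3(BJ)/def2-SVP gave them, the barrier in electronic energy above the reactant at its lowest located minimum in the gas phase is 57.9 kcal/mol at B3LYP-D3(BJ)/def2-SVP, 55.4 kcal/mol at B3LYP/6-31G(d), 60.2 kcal/mol at M06-2X/6-311+G(d,p), 59.9 kcal/mol at PBE0-D3(BJ)/def2-TZVP and 60.2 kcal/mol at ωB97M-V/def2-TZVP.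

Each of the other levels can also be set against the level that supplied the geometries. First, in electronic energy in the gas phase, the change from B3LYP-D3(BJ)/def2-SVP to B3LYP/6-31G(d)//B3LYP-D3(BJ)/def2-SVP lowers the barrier, counted from the reactant at its lowest located minimum, by 2.5 kcal/mol. Next, in electronic energy in the gas phase, the change from B3LYP-D3(BJ)/def2-SVP to M06-2X/6-311+G(d,p)//B3LYP-D3(BJ)/def2-SVP raises the barrier, counted from the reactant at its lowest located minimum, by 2.3 kcal/mol. Last, in electronic energy in the gas phase, the change from B3LYP-D3(BJ)/def2-SVP to PBE0-D3(BJ)/def2-TZVP//B3LYP-D3(BJ)/def2-SVP raises the barrier, counted from the reactant at its lowest located minimum, by 2.0 kcal/mol.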